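`C[C:2]1=[C:5](C(F)(F)F)[C:9](=[O:6])[C:7](=[O:10])[N:3]1C>>C/[C:2]([C:5](C(F)(F)F)=[C:9]=[O:6])=[N:3]\C.[C-:7]#[O+:10]`

`C[C:2]1=[C:5](Cl)[C:9](=O)[C:7](=[O:10])[N:3]1C>>C/[C:2]([C:5](Cl)=[C:9]=O)=[N:3]\C.[C-:7]#[O+:10]`

One class holds both reactions shown: taken from left to right as drawn, either one is a loss of carbon monoxide from a pyrrole-2,3-dione to an imidoylketene.

Both the trifluoromethyl member and the chloro member start from one molecule and end as two. The left-hand side is a five-membered ring with two adjacent carbonyl groups and one carbon-carbon double bond. Its ring atoms are N3, C2, C5, C9 and C7, with O10 on C7 and a further carbonyl oxygen on C9. The right-hand side holds an open-chain imidoylketene and carbon monoxide. Two ring bonds are gone: N3-C7 breaks and C7-C9 breaks. C7 and O10 make up the carbon monoxide. No bond on the right-hand side joins two atoms that are unbonded on the left-hand side. Among the remaining ring bonds, N3-C2 rises to a double bond and C9-C5 rises to a double bond, while C5-C2 drops to a single bond. C7-O10 rises to a triple bond. The one group that is changed stands on C5: a trifluoromethyl group in the trifluoromethyl member, a chlorine atom in the chloro member. On the left-hand side it sits on ring atom C5, an end of both C5-C2 and C9-C5 and next to C9, an end of the broken C7-C9. On the right-hand side it sits on the same atom, between the imine carbon C2 and the ketene carbon C9.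

A reaction energy is, for both members, the difference between the separate, relaxed molecules of the two sides, left-hand side subtracted from right-hand side; at neither level is a structure relaxed again: reactants and products stand as optimised at B3LYP-D3(BJ)/def2-SVP; neither the kind of energy nor the medium changes: each number is an electronic reaction energy in the gas phase; lower means further towards the negative; at 1.0 kcal/mol or less apart, two reaction energies are too close to call. The trifluoromethyl member's reaction energy at B3LYP-D3(BJ)/def2-SVP amounts to 43.0 kcal/mol, the chloro member's to 47.3 kcal/mol, so that the trifluoromethyl member lies 4.3 kcal/mol lower. At B3LYP-D3(BJ)/def2-TZVP the trifluoromethyl member shows a reaction energy of 34.4 kcal/mol, the chloro member one of 39.0 kcal/mol; the difference comes to 4.6 kcal/mol, and the lower value belongs to the trifluoromethyl member. The difference, the chloro member's reaction energy less the trifluoromethyl member's, is what a formal exchange would cost or give: the chloro member's reaction forwards together with the trifluoromethyl member's backwards. Putting B3LYP-D3(BJ)/def2-TZVP in place of B3LYP-D3(BJ)/def2-SVP shifts the trifluoromethyl member's reaction energy by -8.6 kcal/mol and the chloro member's by -8.3 kcal/mol; with its sign, the difference is +4.3 kcal/mol before and +4.6 kcal/mol after the change, 0.3 kcal/mol apart. Within the class (252 counted pairs from 158 reactions), one reaction energy shifts by 9.0 kcal/mol and a pair's difference by 0.3 kcal/mol (median sizes); in eight pairs out of ten the difference changes by 0.6 kcal/mol at most; a lower member is named at B3LYP-D3(BJ)/def2-SVP in 196 pairs; at B3LYP-D3(BJ)/def2-TZVP that member stays lower in 187, gives way in none, and the call is too close in 9; the pairs counted for the class include this pair. Given a further pair from this class, carry the difference at B3LYP-D3(BJ)/def2-SVP over unchanged; eight times out of ten the difference at B3LYP-D3(BJ)/def2-TZVP lies within 0.6 kcal/mol of that; the lower member stays the lower in 187 of 196 pairs that can be ranked; one reaction energy alone shifts by 9.0 kcal/mol in the median, at least double the 0.3 kcal/mol of a difference; what is measured is the change of level, not the error of either level. In this pair the difference changes by 0.3 kcal/mol, within the rule's 0.6 kcal/mol; at B3LYP-D3(BJ)/def2-SVP as at B3LYP-D3(BJ)/def2-TZVP, the lower reaction energy belongs to the trifluoromethyl member.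

How often such an estimate holds was counted on some computed cases of the class; for further cases it may hold less often.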